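Question: for the addition shown as `C=[C:5]=[CH2:7].[N-:4]=[N+:2]=[NH:1]>>C=[C:5]1[NH:1][N:2]=[N:4][CH2:7]1`, how high is the barrier, how long are the two new bonds at the transition state, and where along the path does that transition state lie?

On seeing the structures, the forecaster thought of a cycloaddition in which nothing in the heavy-atom skeleton is cut and the two pi systems merely reorganise. The forecaster reasoned that the barrier would be set by the cost of bending both molecules into place and by the match of their frontier orbitals. It reasoned that the nitrogen carrying the hydrogen should be the electron-rich end of the three-nitrogen chain, and that the bare terminal nitrogen should be the electron-poor end. In the forecaster's view the central carbon of the cumulated chain would act as acceptor, while the terminal carbons would act as donors. The forecaster concluded that donor would meet acceptor at both ends. From this it expected N1-C5 to be the shorter contact at the transition state and C7-N4 the longer one. Neither molecule bears a substituent, so the forecaster expected a barrier of the kind usual for unactivated additions of this class. The forecaster judged that both new bonds would be short of a full bond yet away from the product, and that the transition state would therefore be central.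

Now the structures as drawn. To fix the names, partner A is `[N-:4]=[N+:2]=[NH:1]`, which bears N1, N2 and N4, and partner B is `C=[C:5]=[CH2:7]`, which bears C5 and C7. Two bonds form, C7-N4 and N1-C5, and the product `C=[C:5]1[CH2:7][N:4]=[N:2][NH:1]1` is a ring of five atoms with a methylene group outside the ring on C5. C7-C5 drops to a single bond, and so does N1-N2. At the transition state the reacting atoms form a ring of five atoms.

The geometry comes next. The optimised saddle point has C7-N4 measuring 2.22 Å at the transition state. On this distance, the forecast of 2.30 Å for C7-N4 came out 0.08 Å too long, which counts as a hit. At the other end of the ring the saddle point shows N1-C5 measuring 2.12 Å. The forecast of 2.10 Å for N1-C5 came out 0.02 Å too short, which counts as a hit. For scale, the ring once closed has C7-N4 measuring 1.48 Å at the product end of the path and N1-C5 measuring 1.39 Å.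

How far have the bonds come at that point? A convention is needed here: by bond order is meant the Wiberg bond order in the IAO basis, by charge the IAO charge, at B3LYP-D3(BJ)/def2-SVP. In the calculation C7-N4 has made 33% of its change in bond order at the transition state, and N1-C5 has made 29% of its change in bond order. Within the two partners the saddle point shows C7-C5 with a bond order of 1.60 and N2-N4 with a bond order of 2.13. The course of the path is simple: along the path the bonds change in one stage. Regarding the position of the saddle point, the blind forecast that the transition state would be central does not hold: this is an early transition state.

Last comes the height of the climb, and it needs its own convention: what follows is electronic energy at M06-2X/def2-TZVP on geometries from B3LYP-D3(BJ)/def2-SVP in the gas phase wherever nothing else is named, with each barrier counted from the complex of the two partners. The ring closure carries a reaction energy in electronic energy between the minima at the two ends of the path at M06-2X/def2-TZVP//B3LYP-D3(BJ)/def2-SVP in the gas phase that comes to -35.9 kcal/mol. Two other functionals were applied to the same geometries. One yields a barrier of 22.3 kcal/mol in electronic energy above the complex of the two partners at B3LYP-D3(BJ)/def2-SVP in the gas phase. The other yields a barrier of 26.5 kcal/mol in electronic energy above the complex of the two partners at ωB97M-V/def2-TZVP//B3LYP-D3(BJ)/def2-SVP in the gas phase. The answer to the first part of the question is a barrier of 28.6 kcal/mol in electronic energy above the complex of the two partners at M06-2X/def2-TZVP//B3LYP-D3(BJ)/def2-SVP in the gas phase. Set against this value, the blind forecast of 21.0 kcal/mol for the barrier in electronic energy above the complex of the two partners at M06-2X/def2-TZVP//B3LYP-D3(BJ)/def2-SVP in the gas phase came out 7.6 kcal/mol too low.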